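The reactant `N[C@@H:2]([CH2:3]O)[CH:9]1O[O:8]1` carries a three-membered ring of one carbon and two oxygens, in which C9 is bonded to O8 and to the second oxygen. C9 is attached to C2, a stereocentre that bears an amino group, a hydrogen and the hydroxymethyl carbon C3. In the product `N[C@@H:2]1[O:8]O[C@H:9]1[CH2:3]O` the ring has four members: C2, O8, the second oxygen and C9, and the hydroxymethyl group now stands on C9. Read from the drawings, C9-C3 forms and C2-O8 forms, while C2-C3 breaks and C9-O8 breaks. The bond between C2 and C9 remains throughout, so an oxygen and a carbon exchange places across it, and the reacting atoms C2, C3, C9 and O8 make up a ring of four atoms at the transition state.

From the structures alone a forecaster reasoned as follows. The forecaster mistakenly judged the ring bond from C9 to O8 to be the most fragile one present, though the O-O bond is weaker, and it thought that the peroxide oxygen would readily take up electron density from a neighbouring bond. It reasoned that the amino group would push electron density toward the ring. The forecaster therefore expected C9-O8 to loosen at the outset, and it expected C3 to move over to C9 only once C9 had become electron-poor. The oxygen shift should then be all but finished when the carbon shift began, which would give the path two stages through one transition state. The forecaster argued that two strong bonds would be broken with only partial compensation, and it thought the product would itself be a taxing peroxide ring, so the barrier was expected to be high. The forecaster pictured a transition state with the oxygen transferred and the carbon still to go, which should sit midway between the two ends.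

Two conventions are needed to follow the computed path. For the energies, energies are given in electronic energy at B3LYP-D3(BJ)/def2-SVP in the gas phase, unless something else is named, and a barrier is counted from the minimum at the reactant end of the path. For the bonds, the bond orders are of Wiberg's kind, in the IAO basis.

The place to begin is the reactant end of the stretch, where the four reacting atoms can be located relative to one another: at 2% of the stretch of the path in which the bonds change the electronic energy at B3LYP-D3(BJ)/def2-SVP in the gas phase is 22.2 kcal/mol above the minimum at the reactant end of the path, with C9-C3 at 2.36 Å (bond order 0.03), C2-O8 at 2.64 Å (0.03), C2-C3 at 1.80 Å (0.82), C9-O8 at 1.43 Å (0.90).

The next thing to look at is the top of the profile, and in particular the two contacts that are to become bonds. According to the calculation, at 31% of that stretch the energy is 65.0 kcal/mol, with C9-C3 at 1.98 Å (bond order 0.43), C2-O8 at 2.70 Å (0.06), C2-C3 at 2.19 Å (0.28), C9-O8 at 1.93 Å (0.24). The forecast of a transition state with the oxygen transferred and the carbon still to go does not hold. The climb appears as a barrier in electronic energy above the minimum at the reactant end of the path at B3LYP-D3(BJ)/def2-SVP in the gas phase that comes to 65.0 kcal/mol. A single-point refinement on the same geometries yields a barrier in electronic energy above the minimum at the reactant end of the path at ωB97M-V/def2-TZVP//B3LYP-D3(BJ)/def2-SVP in the gas phase that comes to 68.4 kcal/mol. On the height, the blind forecast of 42.0 kcal/mol for the barrier in electronic energy above the minimum at the reactant end of the path at B3LYP-D3(BJ)/def2-SVP in the gas phase was 23.0 kcal/mol too low.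

Where does this point stand among the bond changes? The blind forecast that the transition state would be central holds: judged by how far the bond changes have come, the transition state is central.

What remains is the sequence of events at O8, which leaves one carbon and joins another. The computed profile shows that along the path C2-O8 lags behind C9-O8. For the carbon migration set against the arrival of the oxygen, along the path C9-C3 changes before C2-O8. The forecast that the oxygen shift would be all but finished when the carbon shift began therefore does not hold. As to the pair of bonds at C9, the blind forecast that C9-O8 would change before C9-C3 along the path has the numbers leaning in its favour: they put C9-O8 ahead, though not by enough on every measure for a firm call. Concerning the overall form of the profile, the forecast that the path would run in two stages does not hold: the path has a single stage.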